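How high is the barrier for this step? We start at the board with the drawing, `[Rh+2:1]<-1<-2<-3<-4([O:4]C(C)=[O:6])(<-[n:2]5c(c(cnc5NC(C)C)-c5cc(C)no5)-c5[cH:5]cc(s5)C)<-[cH]5[cH]1[cH-]2[cH]4[cH]53>>[Rh+2:1]<-1<-2<-3<-45(<-[cH]6[cH-]1[cH]4[cH]3[cH]62)(<-[O:4]=C([OH:6])C)<-[n:2]1c(NC(C)C)ncc(c1-c1sc(C)c[c:5]51)-c1onc(C)c1`, and we read off what sits on the metal. The step is a carbon-hydrogen cleavage at rhodium in which a bound carboxylate takes the hydrogen. In the drawing Rh1-C5 and H5-O6 form while C5-H5 breaks. OrbMol v2 (a neural network potential) gave both geometries and energies. At the start Rh1 holds cyclopentadienyl and acetate. The acetate sits on Rh1 through O4, and its carbonyl oxygen is O6. Nitrogen N2 of a pyrimidine ring also sits on Rh1. The ring carbon beside N2 carries a thiophene ring with a methyl group, and C5 is the thiophene carbon that holds H5. An isoxazole ring sits on the next pyrimidine carbon, and an isopropylamino group sits on the carbon between the two ring nitrogens. At the start C5 touches Rh1, though no bond is drawn. The complex carries one positive charge in all, with no counterion.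

A blind forecast came first, made from the kind of step, the drawing and a short note on the start, with no number in view. The forecaster took the metal for a fairly electrophilic cationic centre, carrying as it did a small, unsubstituted ring, and saw the pyrimidine nitrogen holding the thienyl ring near the metal while O6 stood ready to reach H5. Much of the cost, the forecaster reasoned, had been paid before the start, with the acetate already opened and the arene already brought to the metal, which left mainly a proton shift from an activated carbon to a basic oxygen and pointed to a low barrier. The electron-rich thiophene ring was thought to help the developing metal-carbon bond, while the neighbouring isoxazole and the twist needed to lay the metallacycle flat were taken to add only a little. The saddle point was pictured as early to central, with Rh1-C5 already near its final length, as that carbon was bound beforehand, and with the proton still nearer carbon than oxygen. For the product, the forecaster weighed a strong metal-aryl bond against acetic acid, a weaker ligand than acetate, held through O4, and settled on moderate exothermicity.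

Now we turn to the calculation. OrbMol v2 was fitted to ωB97M-V/def2-TZVPD, and a small network taught at this level on like steps corrected its electronic energies. The barrier starts from the form with a free carboxylate arm, not from the chelate. Gas-phase electronic energy is meant, counted from the first minimum. The step passes through a saddle point 9.6 kcal/mol above the start. One initial conformer lies behind the barrier. The guess for the barrier, 7.0 kcal/mol, was 2.6 kcal/mol too low. Counted from the start, the final form is 8.7 kcal/mol lower. The product form faces a return barrier of 18.3 kcal/mol. The guess of -5.0 kcal/mol for end minus start came out 3.7 kcal/mol too high.

We look next at the new metal-carbon bond. In the reactant form Rh1-C5 is 2.44 Å, at the transition state 2.17 Å, in the product form 2.01 Å. For Rh1-C5 at the transition state the forecast stood at 2.16 Å, 0.01 Å too short. Then we watch the proton. In the reactant form C5-H5 is 1.08 Å, at the transition state 1.30 Å. The guess of 1.32 Å for C5-H5 at the saddle point was 0.02 Å too long. H5-O6 is 1.34 Å in the transition structure and 0.98 Å in the product form. At the transition state the angle C5-H5-O6 comes to 171°. We finish with the other atoms on the metal. Rh1-O4 is 2.04 Å in the reactant form, 2.08 Å at the transition state and 2.14 Å in the product form. At the saddle point Rh1-N2 is 2.09 Å; it is 2.09 Å in the reactant form and 2.10 Å in the product form. At the saddle point the angle N2-Rh1-C5 is 78°, in the product form 79°. At the saddle point the angle O4-Rh1-C5 comes to 100°. One last note goes on the board. The electronic energies hold no zero-point energy, and a hydrogen moves in this step.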